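Look at this reaction with me before we say what happens in it: `C=C(C)[C@H:8]1C[CH:4]=[CH:9][CH:2]=[CH:6]1>>C=C(C)[C:8]1=[CH:6][CH:2]=[CH:9][CH2:4]C1`. Start with what sits on the named atoms. What does C8 bear? It bears H8, the ring carbon C6, an unlabelled ring methylene and an isopropenyl group, which is a carbon with a methyl group and a methylene end. These are four different neighbours, and C8 is a stereocentre as drawn. And C4? It bears one hydrogen, and its neighbours are C9 and that same ring methylene. The methylene is joined directly to both C8 and C4. C6, C2 and C9 each bear one hydrogen and no other group. The isopropenyl group is therefore the one substituent on the named atoms.

What is the molecule on the left? It is a six-membered ring with two carbon-carbon double bonds, one between C2 and C6 and one between C4 and C9, with C8 next to C6. On the right you have a six-membered ring again, and the isopropenyl group is still on C8. The double bonds of that ring now lie between C8 and C6 and between C2 and C9. C4 now bears two hydrogens, and C8 bears none.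

The step drawn here, read from left to right, is a [1,5]-sigmatropic hydrogen shift.

Which bonds change? One bond forms and one breaks: H8-C4 forms and H8-C8 breaks. H8 leaves C8 and ends up on C4, and the chain between these two atoms runs through C6, C2 and C9. Along that chain, the drawn bonds swap their orders. C8-C6 rises to a double bond, and C2-C9 rises to a double bond. C6-C2 drops to a single bond, and C9-C4 drops to a single bond. What stays as drawn? The double bond of the isopropenyl group, its methyl group and the ring methylene all stay. On the right, C8 has three neighbours, and the stereocentre is gone.

Counted from the minimum at the reactant end of the path, the energies are electronic, at B3LYP-D3(BJ)/def2-SVP in the gas phase; how far a bond has come is measured by the share made of its change in Wiberg bond order from end to end of the path. 39.5 kcal/mol is the barrier, -4.6 kcal/mol the reaction energy. At the saddle point H8-C4 measures 1.54 Å (bond order 0.42) and H8-C8 measures 1.50 Å (bond order 0.44). The 508 steps of its class, computed alike, have a median of 49% for how far the two forming and breaking bonds have come at the saddle point, and eight of ten lie between 47% and 51%; here it is 48% on the mean: this step lies at the lower edge of that span. These steps split at their median reaction energy, -3.4 kcal/mol: the half with the lower reaction energies has its saddle points at a median of 49%, the other half at 50%: in this class the two halves do not part clearly; this step is of the half with the lower reaction energies. Beside two other classes computed alike, from the most downhill on, each with its median reaction energy and the median of how far the bonds have come at its saddle points: 158 steps of the kind a 1,3-dipolar cycloaddition of an azimine to an alkyne: -51.5 kcal/mol, 30%; 36 steps of the kind a transfer of two hydrogens from an amine borane to an imine: -19.1 kcal/mol, 38%; this step's own class, 508 steps: -3.4 kcal/mol, 49%.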